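`CC[S:7][O:2][CH2:3][C:5]#[C:9]C[Si](C)(C)C`

Notes to self on this sulfenate step. Start with what sits where. S7 carries an ethyl group and is bonded to O2. O2 is bonded to the methylene carbon C3, and C3 is joined to the alkyne carbon C5. The other alkyne carbon, C9, carries a trimethylsilylmethyl group.

The reaction as drawn: `CC[S:7][O:2][CH2:3][C:5]#[C:9]C[Si](C)(C)C>>CC[S@:7](=[O:2])[C:9](C[Si](C)(C)C)=[C:5]=[CH2:3]`.

The step drawn here, read from left to right, is a [2,3]-sigmatropic rearrangement of a propargylic sulfenate to an allenyl sulfoxide.

Reading the two sides: C9-S7 forms and C3-O2 breaks. In the drawn product C5-C3 is a double bond, C9-C5 is a double bond too, and O2-S7 is a double bond on a sulfur that still carries the ethyl group. C9 keeps the trimethylsilylmethyl group and now also carries sulfur. The reacting atoms S7, O2, C3, C5 and C9 form a ring of five atoms at the transition state.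

From the structures alone the forecaster reasoned that the sulfenate was the high-energy side and the sulfoxide the sink, and that this should keep the forward barrier down. The forecaster concluded that the transition state should lie early, with the geometry still close to the sulfenate. It argued that no charged or radical species would be stabilised enough to sit in a well. A single transition state in one continuous stage was therefore expected. The forecaster thought that the carbon-oxygen bond at C3 was weak and would cost little to break. C3-O2 should therefore loosen before C9-S7 had shortened much.

Now along the path. Here the level is B3LYP-D3(BJ)/def2-SVP in the gas phase, energies are told in electronic energy and a barrier is measured from the minimum at the reactant end of the path, save where something else is named. For the bonds, by bond order is meant the Wiberg bond order in the IAO basis, by charge the IAO charge.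

The two bonds to watch are C9-S7 and C3-O2: 2% of the way along the stretch of the path in which the bonds change, the electronic energy at B3LYP-D3(BJ)/def2-SVP in the gas phase lies 11.5 kcal/mol above the minimum at the reactant end of the path; C9-S7 measures 2.83 Å (bond order 0.04), C3-O2 measures 1.48 Å (0.88).

Where does the transition state lie? 44% of the stretch of the path in which the bonds change lies before the transition state.

For the height of that saddle point, the calculation gives a barrier that comes to 25.6 kcal/mol in electronic energy above the minimum at the reactant end of the path at ωB97M-V/def2-TZVP//B3LYP-D3(BJ)/def2-SVP in the gas phase. Next to it stands a barrier that comes to 24.0 kcal/mol in electronic energy above the minimum at the reactant end of the path at B3LYP-D3(BJ)/def2-SVP in the gas phase. The blind forecast of 18.0 kcal/mol for the barrier in electronic energy above the minimum at the reactant end of the path at B3LYP-D3(BJ)/def2-SVP in the gas phase proved 6.0 kcal/mol too low.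

The blind forecast that the transition state would be early does not hold: early or late is judged here by the bond orders: on average the two forming and breaking bonds have come 52% of their way at the transition state (early under 40%, late over 60%), which makes it central; the place on the way, in per cent of the stretch, is a second measure.

And do C3-O2 and C9-S7 change together or one after the other? C3-O2 has made half of its change by 38% of the stretch of the path in which the bonds change, and C9-S7 has made half of its change by 46% of that stretch. On the sequence, the blind forecast that C3-O2 would change before C9-S7 along the path has the numbers leaning in its favour: they put C3-O2 ahead, though not by enough on every measure for a firm call.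

For the shape of the path, the forecast that the path would run in one stage holds: along the path the bonds change in one stage.

Back to C9-S7 and C3-O2 once more: 50% of the way along the stretch of the path in which the bonds change, the electronic energy at B3LYP-D3(BJ)/def2-SVP in the gas phase lies 23.7 kcal/mol above the minimum at the reactant end of the path; C9-S7 measures 2.28 Å (bond order 0.43), C3-O2 measures 2.10 Å (0.31).

The path goes on beyond the point at 50% of that stretch: the energy there is still 14.3 kcal/mol above the minimum at the product end of the path.

Next comes a 9.4 kcal/mol reaction energy in electronic energy between the minima at the two ends of the path at B3LYP-D3(BJ)/def2-SVP in the gas phase. The def2-SVP basis is too small for the bonds of oxidised sulfur. On the same geometries the more reliable ωB97M-V/def2-TZVP gives this step a reaction energy of +1.0 kcal/mol.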